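Let us start with what is on the board. On the left we have the alkene `CC(C)/[CH:6]=[CH:4]/C`. Its two doubly bonded carbons are C4 and C6. C4 carries a methyl group and one hydrogen; C6 carries an isopropyl group and one hydrogen. The two groups stand trans across C4-C6, as the drawing shows. Both are plain alkyl groups, with no heteroatom anywhere near the double bond.

Next to it we write `[N-:9]=[N+:8]=[O:2]`, three atoms in a row. N9 stands at one end and bears the negative formal charge, N8 stands in the middle and bears the positive one, and O2 stands at the other end.

Each end of that row can reach for each end of the alkene, and that is our fork. We write path 1 as `[N-:9]=[N+:8]=[O:2].CC(C)/[CH:6]=[CH:4]/C>>CC(C)[C@H:6]1[N:9]=[N:8][O:2][C@@H:4]1C`. There O2-C4 forms and N9-C6 forms. We write path 2 as `[N-:9]=[N+:8]=[O:2].CC(C)/[CH:6]=[CH:4]/C>>CC(C)[C@H:6]1[O:2][N:8]=[N:9][C@@H:4]1C`. There O2-C6 forms and N9-C4 forms. Each path closes a ring of five atoms, `CC(C)[C@H:6]1[N:9]=[N:8][O:2][C@@H:4]1C` on path 1 and `CC(C)[C@H:6]1[O:2][N:8]=[N:9][C@@H:4]1C` on path 2. In the same step, C4-C6 drops to a single bond and O2-N8 drops to a single bond. On path 1 the oxygen ends up on the methyl-bearing carbon and the terminal nitrogen on the isopropyl-bearing carbon; on path 2 the two ends trade places.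

Now, what would one expect from the structures alone? The forecaster reasoned that the isopropyl group would be the slightly stronger donor of the two. It reasoned that N9 would be the nucleophilic end of the dipole (probably a mistake, since in nitrous oxide that end is usually taken to be the oxygen) and would seek C4, and that O2 would be better placed at C6. The forecaster argued that the oxygen end would be the smaller terminus with the looser bond. It thought that this end would suit the isopropyl-bearing C6, while the tighter nitrogen bond should go to the methyl-bearing C4. The forecaster expected that path 2 would have the lower barrier.

For the energies, here the level is ωB97M-V/def2-TZVP//B3LYP-D3(BJ)/def2-SVP in the gas phase, energies are told in electronic energy and a barrier is measured from the separated molecules, save where something else is named. The blind forecast that path 2 would have the lower barrier does not hold: the barrier in electronic energy above the separated molecules at ωB97M-V/def2-TZVP//B3LYP-D3(BJ)/def2-SVP in the gas phase on path 2, 28.4 kcal/mol, and that on path 1, 28.8 kcal/mol, are about the same.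

With those two barriers on the board, we go back to the saddle points that carry them. At each one the reacting atoms form a ring of five atoms. We put dashed lines along the two forming bonds of path 1. There the optimised structure has 2.11 Å for O2-C4 and 2.04 Å for N9-C6 at the transition state of path 1. We wipe those lines and redraw them for path 2, with the oxygen and nitrogen ends on the opposite carbons. This saddle point shows 2.14 Å for O2-C6 and 2.02 Å for N9-C4 at the transition state of path 2.

How far apart do the two barriers stand, then? The barrier in electronic energy above the separated molecules at ωB97M-V/def2-TZVP//B3LYP-D3(BJ)/def2-SVP in the gas phase of path 1 and that of path 2 lie 0.4 kcal/mol apart, which counts as about the same. Path 2 and path 1 lie too close to name a winner.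

Next we ask how far each path has travelled when it reaches its saddle point. To talk about that we need one definition: by bond order is meant the Wiberg bond order in the IAO basis, at B3LYP-D3(BJ)/def2-SVP. On position along the path, the transition state is early in both paths. Set side by side, the two paths are about the same in the mean share of their change in bond order that the two forming bonds have made and the synchronicity, all at the transition state. What differs between our two drawings is the pairing we wrote down at the start: which carbon each end of the row has reached.

Let us follow each path to its far side, the relaxed ring. How do the two rings compare in energy? The reaction energy in electronic energy between the separate, relaxed molecules of the two sides at ωB97M-V/def2-TZVP//B3LYP-D3(BJ)/def2-SVP in the gas phase on path 2, -15.0 kcal/mol, and that on path 1, -14.9 kcal/mol, are about the same.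

And the two barriers at the level that gave the geometries? The barrier in electronic energy above the separated molecules at B3LYP-D3(BJ)/def2-SVP in the gas phase on path 2, 22.6 kcal/mol, and that on path 1, 23.1 kcal/mol, are about the same.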